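`COC(=O)Oc1ccc[c:3]([N:2]=[N+:8]=[N-:4])[n:1]1>>COC(=O)Oc1ccc[c:3]2[n:2][n:8][n:4][n:1]12`

`c1cc(-c2ccoc2)[n:1][c:3]([N:2]=[N+:8]=[N-:4])c1>>c1cc(-c2ccoc2)[n:1]2[n:4][n:8][n:2][c:3]2c1`

Read from left to right, both reactions drawn here are of one class: each is an azide-tetrazole ring closure.

Both reactions share one framework: a pyridine ring with its ring nitrogen N1 and, on the neighbouring ring carbon C3, an azide chain of N2, N8 and N4. N2 is the atom bonded to C3, and N4 is the free end of the chain. As drawn, the azide carries a formal plus charge on N8 and a formal minus charge on N4. In both reactions N1-N4 forms, and no bond breaks as drawn. C3-N2 gains double-bond character in the same step. The new bond closes a five-membered tetrazole ring of N1, N4, N8, N2 and C3, which shares N1 and C3 with the six-membered ring. The one group that differs stands on the other ring carbon next to N1, with N1 between that carbon and C3. In the methoxycarbonyloxy member this carbon bears an oxygen atom, which leads on to a carbonyl carbon with a methoxy group. In the 3-furyl member it bears a furan ring, joined through a carbon that is not adjacent to the furan oxygen. Neither group contains a reacting atom; each sits next to N1, which gains a bond. Each product is the fused bicycle with no formal charges, and its group remains on the same carbon.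

Electronic energy and the level B3LYP-D3(BJ)/def2-SVP hold for every barrier here; for either member a barrier is the height above the reactant at its lowest located minimum; each structure is the one optimised in the gas phase, and the solvent model is laid on it by a single point; no lower barrier is named where the two lie within 1.0 kcal/mol.

The methoxycarbonyloxy member comes to a barrier of 23.6 kcal/mol in the gas phase, the 3-furyl member to one of 19.6 kcal/mol: the two lie 4.0 kcal/mol apart, and the 3-furyl member has the lower barrier.

The barriers in a conductor-like polarizable continuum model of acetonitrile are 23.1 kcal/mol for the methoxycarbonyloxy member and 18.7 kcal/mol for the 3-furyl member, a gap of 4.4 kcal/mol with the 3-furyl member as the lower.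

With the change of medium the methoxycarbonyloxy member's barrier moves by -0.5 kcal/mol and the 3-furyl member's by -0.9 kcal/mol; the gap, the 3-furyl member's barrier less the methoxycarbonyloxy member's, goes from -4.0 kcal/mol to -4.4 kcal/mol: a move of 0.4 kcal/mol.

Taking the counted pairs of the class together, 424 pairs of 368 reactions, by size, the median move is 1.0 kcal/mol for a barrier and 0.3 kcal/mol for a gap, and eight gaps of ten move by 0.5 kcal/mol or less; where the gap is called in the gas phase, in 82 pairs, the order holds in the conductor-like model of acetonitrile in 59, turns in none and is too close to call in 23; the count holds this pair too.

Turning to a further pair of the class, the gap in the conductor-like model of acetonitrile is estimated as the gap in the gas phase, plus or minus 0.5 kcal/mol in eight cases of ten; a single barrier is another matter: its median move, 1.0 kcal/mol, is at least twice the gap's, 0.3 kcal/mol; what is counted is how the change of medium carries through a pair, not the error of the continuum model.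

This pair's gap moves by 0.4 kcal/mol, within the 0.5 kcal/mol that eight of ten keep; the 3-furyl member has the lower barrier in the gas phase and in the conductor-like model of acetonitrile alike: the order holds.

How often such an estimate holds was counted on some computed cases of the class; for further cases it may hold less often.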